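In the bicyclic reactant of `O=C(C(F)(F)F)[C@:7]12O[C@H:4]([CH:8]=[CH:5]1)[C:6](C(F)(F)F)=[C:2]2C(F)(F)F>>O=C(C(F)(F)F)[c:7]1o[cH:4][c:6](C(F)(F)F)[c:2]1C(F)(F)F.[CH:5]#[CH:8]`, the bridgehead carbon C7 carries a trifluoroacetyl group and the bridging oxygen, and the other bridgehead, C4, carries a hydrogen and the same oxygen. Two unlike two-carbon bridges join these bridgeheads. One is the double bond between C2 and C6, each carbon bearing a trifluoromethyl group, with C2 attached to C7 and C6 attached to C4. The other is the double bond between C5 and C8, each carbon bearing a hydrogen, with C5 attached to C7 and C8 attached to C4. The carbon skeleton is a six-membered ring, and the oxygen spans it to give two five-membered rings that share the oxygen and both bridgeheads.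

Which bonds have to go for a small neutral molecule to leave? If C7-C5 and C4-C8 break, C5 and C8 depart as a two-carbon unit with one hydrogen on each carbon. The remaining changes are changes of bond order. What stays behind is a five-membered ring of oxygen, C7, C2, C6 and C4, the furan `O=C([c:7]1o[cH:4][c:6](C(F)(F)F)[c:2]1C(F)(F)F)C(F)(F)F`, and the departing unit is acetylene, `[CH:5]#[CH:8]`. As drawn, the furan has its double bonds between C7 and C2 and between C6 and C4, with a single bond between C2 and C6. All three groups stay on their carbons, and the hydrogen stays on C4. The two breaking bonds differ as drawn: C7-C5 ends at the bridgehead with the trifluoroacetyl group, and C4-C8 ends at the bridgehead with the hydrogen. Read in reverse, the step is a cycloaddition of acetylene across C7 and C4 of the furan.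

What barrier stands before this loss of acetylene? Energies are electronic, at B3LYP-D3(BJ)/def2-SVP; the barrier is counted from the minimum at the reactant end of the path; each number in a solvent rests on single points at the gas-phase geometries and is set against the gas phase; 0.5 kcal/mol or less counts as about the same. For this fragmentation the calculation finds a barrier of 33.5 kcal/mol in the gas phase. In acetonitrile the conductor-like model lowers the barrier by 1.6 kcal/mol and SMD lowers it by 0.9 kcal/mol. In toluene the conductor-like model lowers the barrier by 0.9 kcal/mol and SMD raises it by 0.3 kcal/mol: the second counts as about the same as in the gas phase. Of the two solvents in the conductor-like model, acetonitrile gives the lower barrier, by 0.7 kcal/mol. By charge is meant the IAO charge. The labelled atoms are the bridgehead carbons C7 and C4, the hydrogen-bearing bridge carbons C5 and C8, and the trifluoromethyl-bearing carbons C2 and C6; at them C7-C5 and C4-C8 break, C8-C5 rises to a triple bond, C7-C2 and C6-C4 rise to double bonds, and C2-C6 drops to a single bond. At the transition state the labelled atoms bear about as much charge, signs aside, as at the reactant end of the path. Of every 100 steps computed alike whose labelled atoms bear about as much charge, signs aside, at the transition state, acetonitrile in the conductor-like model lowers the barrier in 46, leaves it about the same in 36 and raises it in 18: this step is one of the 46 with the lower barrier; in SMD acetonitrile lowers this step's barrier.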